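Read from the drawn structures, the two reactants are `C[Si](C)(C)[CH:6]=[N+:9]=[N-:7]` and `C[C:1]#[C:3]Br`. In the first, C6 bears a trimethylsilyl group and one hydrogen and is joined to N9, which carries the formal positive charge; the terminal N7 carries the negative one. In the second, C1 holds a methyl group and C3 holds the bromine atom. The product `C[Si](C)(C)[C@H:6]1[N:9]=[N:7][C:1](C)=[C:3]1Br` shows which ends have met: C6-C3 forms and N7-C1 forms, so a ring closes in which the silyl-bearing carbon stands next to the bromine-bearing carbon and N7 next to the methyl-bearing carbon. In the drawn structures C6-N9 drops to a single bond, and the triple bond C3-C1 is drawn as a double bond in the product. At the saddle point the reacting atoms form a ring of five atoms.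

Two questions remain open. How high is the barrier of this step, and how does the number depend on the level at which it is evaluated? The convention comes before any energy: the level is B3LYP-D3(BJ)/def2-SVP in the gas phase and the energies are given in electronic energy, unless something else is named; a barrier is counted from the separated molecules. All structures, the saddle point and the minima on both sides, were optimised at that level; the other levels enter as single points on them.

For the step, the calculation finds a barrier in electronic energy above the separated molecules at B3LYP-D3(BJ)/def2-SVP in the gas phase that comes to 12.7 kcal/mol. It goes with a reaction energy of -60.7 kcal/mol in electronic energy between the separate, relaxed molecules of the two sides at B3LYP-D3(BJ)/def2-SVP in the gas phase.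

What does the other basis set give with the same functional? The single points yield a barrier in electronic energy above the separated molecules at B3LYP-D3(BJ)/def2-TZVP//B3LYP-D3(BJ)/def2-SVP in the gas phase that comes to 15.5 kcal/mol. Alongside stands a reaction energy of -55.1 kcal/mol in electronic energy between the separate, relaxed molecules of the two sides at B3LYP-D3(BJ)/def2-TZVP//B3LYP-D3(BJ)/def2-SVP in the gas phase. As for the shift, going from B3LYP-D3(BJ)/def2-SVP to B3LYP-D3(BJ)/def2-TZVP//B3LYP-D3(BJ)/def2-SVP, in electronic energy in the gas phase, raises the barrier, counted from the separated molecules, by 2.7 kcal/mol.

What does the other functional give in the original basis set? Here the computed values are a barrier in electronic energy above the separated molecules at PBE0-D3(BJ)/def2-SVP//B3LYP-D3(BJ)/def2-SVP in the gas phase that comes to 13.0 kcal/mol and a reaction energy of -69.0 kcal/mol in electronic energy between the separate, relaxed molecules of the two sides at PBE0-D3(BJ)/def2-SVP//B3LYP-D3(BJ)/def2-SVP in the gas phase. Against the level of the geometry, going from B3LYP-D3(BJ)/def2-SVP to PBE0-D3(BJ)/def2-SVP//B3LYP-D3(BJ)/def2-SVP, in electronic energy in the gas phase, moves the barrier, counted from the separated molecules, by 0.3 kcal/mol, which counts as about the same.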